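`[CH:3]#[N+:2][NH-:6].COC(=O)C[C:1]#[C:8]C`

Each end of the three-atom molecule carries one hydrogen and nothing else, while the alkyne carries a methyl group on C8 and, on C1, a methylene that leads to a methyl ester: `[CH:3]#[N+:2][NH-:6].COC(=O)C[C:1]#[C:8]C>>COC(=O)C[c:1]1[nH:6][n:2][cH:3][c:8]1C`. The step drawn here, read from left to right, is a 1,3-dipolar cycloaddition of a nitrile imine to an alkyne.

What is each molecule? The first is a chain of C3, N2 and N6. A triple bond joins C3 to N2, a single bond joins N2 to N6, and the formal charges are plus on N2 and minus on N6. The second is an open chain with its triple bond between C1 and C8.

Which bonds form? Two bonds form, C3-C8 and N6-C1. C3 meets the carbon with the methyl group, and N6 meets the carbon with the methylene. At the saddle point the reacting atoms form a ring of five atoms.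

What becomes of the two triple bonds? C3-N2 drops to a double bond, and C8-C1 drops to a double bond.

What does the product look like? It carries no formal charge, and its five-membered ring holds the two nitrogens side by side.

Every structure stays as optimised in the gas phase; a solvent model changes the energy alone; as its zero a barrier has the separated molecules; one level serves throughout, B3LYP-D3(BJ)/def2-SVP, and the energies are electronic. For this step a barrier of 5.2 kcal/mol in the gas phase stands beside one of 10.1 kcal/mol in a conductor-like polarizable continuum model of acetonitrile: a change of +4.9 kcal/mol. Taking the 341 counted steps of the class together, a median shift of +2.1 kcal/mol is found, and a span of +1.3 kcal/mol to +3.1 kcal/mol for eight of ten; this step, itself counted, lies above that span. Where a further step of this class comes in, the barrier in the conductor-like model of acetonitrile is estimated as the one in the gas phase plus 2.1 kcal/mol; the margin that goes with the estimate is 1.0 kcal/mol (so far does the span reach from its median); such a margin leaves the continuum model's own error aside. For the step at hand, 5.2 kcal/mol plus 2.1 kcal/mol gives 7.3 kcal/mol; the barrier computed in the conductor-like model of acetonitrile is 10.1 kcal/mol, and that leaves 2.8 kcal/mol, outside the margin; had nothing been added, 4.9 kcal/mol would lie between the two.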